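How high is the barrier of `c1csc([C:3]#[N+:7][O-:6])c1.O=C/[CH:1]=[CH:9]/C(F)(F)F>>O=C[C@@H:1]1[O:6][N:7]=[C:3](c2cccs2)[C@H:9]1C(F)(F)F`, and how far does that number differ from one level of theory to another?

Start with the bonds. C3-C9 and O6-C1 are the two that have to be made, and nothing in the drawing breaks outright. C9-C1 drops to a single bond, and C3-N7, drawn triple on the left, is drawn double on the right. Now read the atoms off the structures. C3 carries the thiophene ring, N7 has the formal positive charge and O6 the formal negative charge. On the other molecule, C1 carries the carbonyl group and C9 the trifluoromethyl group. In the product, C1, O6, N7, C3 and C9 are closed into a five-membered ring, and both formal charges are gone. The step drawn here, read from left to right, is a 1,3-dipolar cycloaddition of a nitrile oxide to an alkene.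

The geometries come from one level: the saddle point and the minima on both sides were optimised at B3LYP-D3(BJ)/def2-SVP in gas phase. At the saddle point the reacting atoms form a ring of five atoms, and the shape is s-cis: the oxygen of the non-reacting carbonyl group on C1 stands on the same side of its bond to C1 as the double bond C9-C1. Every other level here is a single point on those geometries.

Two questions are open. How high does the saddle point stand above the separated molecules, and how much energy lies between the two sides of the step? And what does each other level give for the same structures?

Energies are given in electronic energy at B3LYP-D3(BJ)/def2-SVP in the gas phase and a barrier is counted from the separated molecules, unless something else is named. The step has a 4.2 kcal/mol barrier in electronic energy above the separated molecules at B3LYP-D3(BJ)/def2-SVP in the gas phase. The two sides are linked by a reaction energy that comes to -42.4 kcal/mol in electronic energy between the separate, relaxed molecules of the two sides at B3LYP-D3(BJ)/def2-SVP in the gas phase.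

Next, keep the basis set of the optimisation and leave out the dispersion term. This single point yields a 13.1 kcal/mol barrier in electronic energy above the separated molecules at B3LYP/def2-SVP//B3LYP-D3(BJ)/def2-SVP in the gas phase. For the two sides it yields a reaction energy that comes to -34.1 kcal/mol in electronic energy between the separate, relaxed molecules of the two sides at B3LYP/def2-SVP//B3LYP-D3(BJ)/def2-SVP in the gas phase. At B3LYP-D3(BJ)/def2-SVP, in electronic energy, the D3(BJ) dispersion term lowers the barrier, counted from the separated molecules, by 8.9 kcal/mol.

Now change the basis set, with the dispersion term still left out. Here the step has an 11.4 kcal/mol barrier in electronic energy above the separated molecules at B3LYP/6-31G(d)//B3LYP-D3(BJ)/def2-SVP in the gas phase. The two sides come with a reaction energy that comes to -37.6 kcal/mol in electronic energy between the separate, relaxed molecules of the two sides at B3LYP/6-31G(d)//B3LYP-D3(BJ)/def2-SVP in the gas phase. Set against B3LYP-D3(BJ)/def2-SVP, B3LYP/6-31G(d)//B3LYP-D3(BJ)/def2-SVP raises the barrier, counted from the separated molecules, by 7.2 kcal/mol; both barriers are in electronic energy in the gas phase.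

The last single point puts the dispersion term back on that second basis set. It yields a 2.5 kcal/mol barrier in electronic energy above the separated molecules at B3LYP-D3(BJ)/6-31G(d)//B3LYP-D3(BJ)/def2-SVP in the gas phase. For the two sides there is a reaction energy that comes to -45.8 kcal/mol in electronic energy between the separate, relaxed molecules of the two sides at B3LYP-D3(BJ)/6-31G(d)//B3LYP-D3(BJ)/def2-SVP in the gas phase. Set against B3LYP-D3(BJ)/def2-SVP, B3LYP-D3(BJ)/6-31G(d)//B3LYP-D3(BJ)/def2-SVP lowers the barrier, counted from the separated molecules, by 1.7 kcal/mol; both barriers are in electronic energy in the gas phase.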